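In `Clc1ccc([N:5]=[N+:9]=[N-:2])cc1.Br[C:6]#[CH:3]>>Clc1ccc(-[n:5]2[n:9][n:2][c:6](Br)[cH:3]2)cc1` two bonds have to be made, N5-C3 and N2-C6, and none has to be broken outright. The azide `[N-:2]=[N+:9]=[N:5]c1ccc(Cl)cc1` presents a chain of three nitrogen atoms: N5 is joined to a benzene ring that carries chlorine at the opposite position, N9 is the central atom and N2 the terminal one. The alkyne `[CH:3]#[C:6]Br` has two carbon atoms, C6 with bromine on it and C3 with hydrogen. Every atom of both molecules reappears in the product `Clc1ccc(-[n:5]2[cH:3][c:6](Br)[n:2][n:9]2)cc1`, which holds a five-membered ring of three nitrogen atoms and two carbon atoms. The drawing fixes the connectivity: N5 goes to C3, the carbon bearing hydrogen, and N2 goes to C6, the carbon bearing bromine, so the chlorinated benzene ring stands on N5 and the bromine on C6, with N9 between N5 and N2. Three further bonds are drawn differently on the two sides: C3-C6 is a triple bond in the alkyne and an aromatic ring bond in the product, and N5-N9 and N9-N2 are double bonds in the azide and aromatic ring bonds in the product. The step drawn here, read from left to right, is a 1,3-dipolar cycloaddition of an azide to an alkyne.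

The energy of this change is the open matter. Unless the sentence names something else, read every energy as electronic energy at B3LYP-D3(BJ)/def2-SVP in the gas phase and every barrier as measured from the complex of the two partners. The bond orders are of Wiberg's kind, in the IAO basis. The atoms to watch along the computed path are N5 with C3 and N2 with C6: the point at 1% of the stretch of the path in which the bonds change has an electronic energy at B3LYP-D3(BJ)/def2-SVP in the gas phase of 13.4 kcal/mol above the complex of the two partners, with 2.43 Å for N5-C3 (bond order 0.08), 2.56 Å for N2-C6 (0.06).

Where does the transition state lie? The transition state lies at 29% of the stretch of the path in which the bonds change. How high is the barrier? In the calculation the step has a barrier of 20.0 kcal/mol above the complex of the two partners, in electronic energy at B3LYP-D3(BJ)/def2-SVP in the gas phase. Beside it stands a barrier of 24.1 kcal/mol above the complex of the two partners, in electronic energy at ωB97M-V/def2-TZVP//B3LYP-D3(BJ)/def2-SVP in the gas phase. How far have the two forming bonds changed at the transition state? At the transition state the two forming bonds stand, on average, at 21% of their change in bond order; under 40% counts as early and over 60% as late, so it is early; the per cent of the stretch measures something else, the place on the way. Along the path the bonds change in one stage.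

Then the same two pairs come into view, N5 with C3 and N2 with C6: the point at 76% of the stretch of the path in which the bonds change has an electronic energy at B3LYP-D3(BJ)/def2-SVP in the gas phase of 18.4 kcal/mol below the complex of the two partners, with 1.74 Å for N5-C3 (bond order 0.88), 1.62 Å for N2-C6 (0.98). At 76% of that stretch the path is not yet at its end: the energy there lies 51.0 kcal/mol above the minimum at the product end of the path. The calculation gives a reaction energy that comes to -69.4 kcal/mol between the minima at the two ends of the path, in electronic energy at B3LYP-D3(BJ)/def2-SVP in the gas phase.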